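Both members of this pair are drawn as enamine acids, `C/[C:3](N)=[C:2](/C)[C:7](=[O:9])[OH:1]` and `C/[C:3](N)=[C:2](/N)[C:7](=[O:9])[OH:1]`. In each, C3 bears an amino group and a methyl group, C2 carries the carboxyl carbon C7, and the hydroxyl oxygen O1 sits on C7 beside the carbonyl oxygen O9. The step, written for the methyl member as `C/[C:2]([C:7](=[O:9])[OH:1])=[C:3](/C)N>>C[C:2](=[C:7]=[O:9])[C@:3](C)(N)[OH:1]`, moves the hydroxyl group across the three-carbon chain. C3-O1 forms and C7-O1 breaks. C2-C3 drops to a single bond and C7-C2 rises to a double bond, which leaves a ketene unit at C7. The reacting atoms O1, C7, C2 and C3 close a ring of four atoms at the transition state.

The one change is the group on C2, methyl in one member and amino in the other. C2 gains and sheds no bond to O1; it is the middle carbon of the chain, joined to both carbons that exchange the oxygen.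

The forecaster pictured the three carbons at the transition state as an allyl cation bridged by the departing hydroxyl group. It reasoned that positive character would gather on the terminal carbons C3 and C7, so a donor on C2 could relieve none of it. The amino group on C2 was expected to stabilize the reactant through conjugation with the double bond, and that support should be lost as the double bond migrates. In the forecaster's view the ketene product would offer no compensation. The methyl group was thought to be nearly neutral throughout. The forecaster concluded that the amino member would start from a deeper well, and that the methyl member should therefore cross the smaller barrier.

For what follows, energies are given in electronic energy at ωB97M-V/def2-TZVP//B3LYP-D3(BJ)/def2-SVP in the gas phase, unless something else is named, and a barrier is counted from the minimum at the reactant end of the path. The calculation gives the effect of the change directly: the barrier in electronic energy above the minimum at the reactant end of the path at ωB97M-V/def2-TZVP//B3LYP-D3(BJ)/def2-SVP in the gas phase of the amino member lies 4.0 kcal/mol above that of the methyl member. On the ordering of the two members, the blind forecast that the methyl member would have the lower barrier holds: the barrier in electronic energy above the minimum at the reactant end of the path at ωB97M-V/def2-TZVP//B3LYP-D3(BJ)/def2-SVP in the gas phase for the methyl member, 51.4 kcal/mol, is lower than that for the amino member, 55.4 kcal/mol. On the size of the gap, the blind forecast of 3.0 kcal/mol for the gap by which the methyl member would lie below the other, both barriers taken in electronic energy above the minimum at the reactant end of the path at ωB97M-V/def2-TZVP//B3LYP-D3(BJ)/def2-SVP in the gas phase, came out 1.0 kcal/mol too small, which counts as a hit.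

Next come the two bonds to O1 at each saddle point. In the calculated geometry, C3-O1 at the transition state of the methyl member, 1.87 Å, is longer than C7-O1, 1.68 Å. Likewise, C3-O1 at the transition state of the amino member, 1.85 Å, is longer than C7-O1, 1.70 Å. As to the place on the path, the transition state is central in both members. For the charges, the charges are IAO charges and the bond orders are of Wiberg's kind, in the IAO basis, at B3LYP-D3(BJ)/def2-SVP. Set side by side, the two members are about the same in the C3-O1 distance, the C7-O1 distance, the charge on C3 and the charge on O1, all at the transition state. The carbon that O1 leaves shows a charge of 0.42 e on C7 at the transition state of the methyl member, and beside it stands a charge of 0.40 e on C7 at the transition state of the amino member.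

There remains the question of where each step ends, and the calculation finds that the reaction energy in electronic energy between the minima at the two ends of the path at ωB97M-V/def2-TZVP//B3LYP-D3(BJ)/def2-SVP in the gas phase for the methyl member, 27.7 kcal/mol, is lower than that for the amino member, 35.3 kcal/mol.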